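Here is the question for the board: given one pair of starting molecules and two ring products that differ only in configuration, can the barrier tell the two paths apart?

Let us write the partners down. We have `CC(C)/[CH:1]=[S+:4]/[O-:6]`, with an isopropyl group on C1 and a double bond from C1 to S4. O6 is bonded to S4. S4 carries the formal plus charge and O6 the formal minus. Its partner is `C/[CH:2]=[CH:9]/C`, with a methyl group on each of C2 and C9.

Path 2 is drawn as `CC(C)/[CH:1]=[S+:4]/[O-:6].C/[CH:2]=[CH:9]/C>>CC(C)[C@@H:1]1[S:4][O:6][C@H:9](C)[C@H:2]1C`, and path 1 as `CC(C)/[CH:1]=[S+:4]/[O-:6].C/[CH:2]=[CH:9]/C>>CC(C)[C@@H:1]1[S:4][O:6][C@@H:9](C)[C@@H:2]1C`. We read the labels across each arrow and find the same atoms joined on both paths. The chain C1-S4-O6 offers its two ends, and the double bond offers its two carbons. Two bonds form, C1-C2 and O6-C9. C2-C9 drops to a single bond, and C1-S4 drops to a single bond. The new ring holds five atoms: C1, S4, O6, C9 and C2. The isopropyl group stays on C1, a methyl group stays on each of C2 and C9, and the drawn ring carries no formal charge.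

The fork, then, lies in no bond at all. It lies in the configuration of the products, `CC(C)[C@@H:1]1[S:4][O:6][C@H:9](C)[C@H:2]1C` and `CC(C)[C@@H:1]1[S:4][O:6][C@@H:9](C)[C@@H:2]1C`. These two share their configuration at C1 and carry opposite configurations at C2 and at C9.

That leaves three things open on our board. What do the two saddle points look like? How high is each barrier? And what does each product come to?

We fix our terms before we sketch the saddle points: by bond order is meant the Wiberg bond order in the IAO basis, by charge the IAO charge, at B3LYP-D3(BJ)/def2-SVP. On each path the reacting atoms form a ring of five atoms at the transition state. Path 2 shows lengths of 2.19 Å for C1-C2 and 2.27 Å for O6-C9 at the transition state of path 2. Path 1 shows lengths of 2.21 Å for C1-C2 and 2.23 Å for O6-C9 at the transition state of path 1. Where do these structures stand along the way from the partners to the ring? In the calculation, the transition state is early in both paths.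

Now we put both saddle points on one energy scale. Barriers are counted from the separated molecules; unless something else is named they are given in electronic energy, in the gas phase, at ωB97M-V/def2-TZVP//B3LYP-D3(BJ)/def2-SVP. Set side by side, the barrier in electronic energy above the separated molecules at ωB97M-V/def2-TZVP//B3LYP-D3(BJ)/def2-SVP in the gas phase on path 1, 19.7 kcal/mol, and that on path 2, 19.2 kcal/mol, are about the same. We write the gap next to them on the board: the barrier in electronic energy above the separated molecules at ωB97M-V/def2-TZVP//B3LYP-D3(BJ)/def2-SVP in the gas phase of path 2 and that of path 1 lie 0.5 kcal/mol apart, which counts as about the same. Can we name one path from that gap? Path 2 and path 1 lie too close to name a winner.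

What sets the two transition states apart? We take this one question at a time, beginning with the new carbon-oxygen bond. In the optimised structures, O6-C9 at the transition state of path 2, 2.27 Å, is longer than that bond at the transition state of path 1, 2.23 Å. As for the other forming bond and the charges, the two paths are about the same in the C1-C2 distance, the charge on C1, the charge on O6, the charge on C2 and the charge on C9, all at the transition state.

Now we turn to the product side of the arrow. The two rings have the same connections and differ in configuration at C2 and C9. Here the calculation has it that the reaction energy in electronic energy between the separate, relaxed molecules of the two sides at ωB97M-V/def2-TZVP//B3LYP-D3(BJ)/def2-SVP in the gas phase on path 2, -37.9 kcal/mol, is lower than that on path 1, -35.7 kcal/mol.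

We close the board with the barriers from the geometry calculation itself: the barrier in electronic energy above the separated molecules at B3LYP-D3(BJ)/def2-SVP in the gas phase on path 1, 8.7 kcal/mol, and that on path 2, 8.7 kcal/mol, are about the same.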